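Take the reaction as drawn: `Br[C:8]#[N+:1][O-:5].COC[C:7](C(=O)OC)=[CH2:4]>>COC[C@@:7]1(C(=O)OC)[O:5][N:1]=[C:8](Br)[CH2:4]1`. On the left stands a nitrile oxide whose carbon, C8, carries a bromine atom and is otherwise bonded only to N1. N1 bears the formal plus charge and O5 the formal minus charge, so the chain C8, N1, O5 has a carbon at one end and an oxygen at the other. The other partner is an alkene with two different ends. C4 is a bare methylene end with only hydrogens on it. C7 has no hydrogen at all: it carries the methyl ester group and a methoxymethyl group, whose ether oxygen stands one carbon away from C7.

Now read across to the right-hand side. The product is a five-membered ring made of C7, O5, N1, C8 and C4. The oxygen end of the chain has ended up on C7, the carbon with the two groups, and the carbon end on the methylene carbon C4. Two bonds form, C8-C4 and O5-C7, and every atom of both partners is still present in the product. C4-C7 drops to a single bond. C8-N1 is drawn triple on the left and double on the right, while O5-N1 is drawn single on both sides. The formal charges on N1 and O5 are gone from the drawn product. C7 now holds four different groups, namely O5, C4, the ester and the methoxymethyl group, and the product is drawn as one mirror form of that stereocentre.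

At the saddle point the reacting atoms form a ring of five atoms, with the ester carbonyl group s-cis to the reacting C4-C7 double bond. How high is the climb to it?

No structure was relaxed in a solvent: each number there rests on single points at the gas-phase geometries and is set against the gas phase; energies are electronic, at B3LYP-D3(BJ)/def2-SVP, the barrier counted from the complex of the two partners; 0.5 kcal/mol or less counts as about the same. The calculation gives a barrier of 10.3 kcal/mol in the gas phase. Acetonitrile lowers the barrier by 0.4 kcal/mol in the conductor-like model and lowers it by 1.0 kcal/mol in SMD: the first counts as about the same as in the gas phase. The ester group and the methoxymethyl group stay on C7 throughout the step. Toluene lowers the barrier by 0.3 kcal/mol in the conductor-like model and lowers it by 0.5 kcal/mol in SMD: both count as about the same as in the gas phase. The bromine atom stays on C8 throughout the step. In the conductor-like model the barrier comes out about the same in acetonitrile and in toluene: 0.1 kcal/mol apart. The charges are IAO charges. The labelled atoms are C8, which carries the bromine, N1 and O5 of the nitrile oxide, and the two alkene carbons C4 and C7; at them C8-C4 and O5-C7 form, C4-C7 drops to a single bond, and C8-N1 goes from triple to double as drawn. At the transition state the labelled atoms bear 0.21 e less charge, signs aside, than at the reactant end of the path. Take 100 steps computed alike whose labelled atoms bear over 0.10 e less charge, signs aside, at the transition state: acetonitrile in the conductor-like model lowers the barrier in 31 of them, leaves it about the same in 36 and raises it in 33; this step is among the 36 with about the same barrier; in SMD acetonitrile lowers this step's barrier.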